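In `C=[C:9]1C[C:1](O)=[CH:3][NH:8]1` a hydroxyl group sits on C1 and a hydrogen on C3, the two carbons of the ring's carbon-carbon double bond; C3 is joined to N8, which bears a hydrogen, and N8 is joined to C9, which bears an exocyclic methylene group. As drawn, the step is `C=[C:9]1C[C:1](O)=[CH:3][NH:8]1>>[H]/[N:8]=[CH:3]/[C:1]1(O)C[C:9]1=C`. The bonds that change in this step: a carbon-carbon bond forms, a carbon-nitrogen bond breaks, a carbon-nitrogen single bond becomes a double bond and a carbon-carbon double bond becomes a single bond; the members of its class, steps that start from one molecule, drawn from two public data sets and recomputed here, share this pattern. Of a structure only the changing bonds, and which of them have an atom in common, decide on membership; 10 non-hydrogen atoms is the largest member's size.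

The reactant's five-membered ring consists of C1, C3, N8, C9 and one ring methylene carbon, which links C1 to C9. C1-C9 forms across that methylene carbon. N8-C9 breaks. C1-C3 drops to a single bond, and N8-C3 rises to a double bond. At the saddle point the reacting atoms C1, C3, N8 and C9 form a ring of four atoms. The product, `[H]/[N:8]=[CH:3]/[C:1]1(O)C[C:9]1=C`, has a new three-membered carbon ring made up of C1, C9 and the ring methylene carbon. In it C1 bears the hydroxyl group and C3, which now belongs to an open-chain imine group with a hydrogen on N8, and C9 bears the exocyclic methylene group and no nitrogen.

In this class one molecule passes through the saddle point; level, geometries and harmonic frequencies: B3LYP-D3(BJ)/def2-SVP, gas phase; both barriers count from the minimum at the reactant end of the path. A barrier with zero-point energy is the electronic barrier plus the change in the energy that vibrations retain at absolute zero. This step's barrier is 81.7 kcal/mol in electronic energy and 78.2 kcal/mol with zero-point energy: a correction of -3.5 kcal/mol. Among 194 steps of this class the correction runs from -3.1 kcal/mol to -1.6 kcal/mol in four cases of five, with -2.3 kcal/mol as its median; the step told here lies under that range. An estimate for a further step of the class: its electronic barrier with 2.3 kcal/mol taken off, give or take 0.8 kcal/mol; at least four counted steps in five bear that out. Tried on this step: 81.7 kcal/mol with 2.3 kcal/mol taken off comes to 79.4 kcal/mol; the calculation gives 78.2 kcal/mol: 1.2 kcal/mol off, outside the margin.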